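Two bonds have to change in `FC(F)(F)C1(C(F)(F)F)CC[C:3](=[O+:5][O-:2])[CH2:8]C1>>FC(F)(F)C1(C(F)(F)F)CC[C:3]([O:5][OH:2])=[CH:8]C1`: H8-C8 breaks and H8-O2 forms. The step drawn here, read from left to right, is a 1,4-shift of a hydrogen from the syn alkyl group of a carbonyl oxide to its end oxygen. What does that ask of the structure? H8 is bonded to C8, a ring carbon joined to C3. O2 is the end oxygen, formally negative and bonded to O5, which is formally positive and doubly bonded to C3. The hydrogen therefore has to pass from one end of the chain C8, C3, O5, O2 to the other. The drawing asks for further change: C8-C3 rises to a double bond, and C3-O5 drops to a single bond. The formal charges on O5 and O2 are gone from the product as drawn. The six-membered carbon ring stays whole from left to right. The two trifluoromethyl groups share one ring carbon, and no bond to them changes as drawn.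

None of this gives an energy. What has to be known? How high is the barrier, what do other levels give for the same structures, and by how much does each differ from the level of the geometry? The saddle point and the minima on both sides were optimised at B3LYP-D3(BJ)/def2-SVP, and every other level below is a single point on those structures.

What follows is electronic energy at B3LYP-D3(BJ)/def2-SVP in the gas phase, with each barrier counted from the reactant at its lowest located minimum, wherever nothing else is named. For the hydrogen transfer, the calculation finds a barrier that comes to 14.7 kcal/mol above the reactant at its lowest located minimum, in electronic energy at B3LYP-D3(BJ)/def2-SVP in the gas phase. What does a second level give? The answer is a barrier that comes to 12.8 kcal/mol above the reactant at its lowest located minimum, in electronic energy at PBE0-D3(BJ)/def2-SVP//B3LYP-D3(BJ)/def2-SVP in the gas phase. A third level is needed before anything can be said of the spread, and it brings a barrier that comes to 14.5 kcal/mol above the reactant at its lowest located minimum, in electronic energy at ωB97X-D/def2-SVP//B3LYP-D3(BJ)/def2-SVP in the gas phase.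

The barrier leaves open how the two ends of the step stand to each other. For the minima themselves, the computed value is a reaction energy of -19.9 kcal/mol between the reactant and the product, each at its lowest located minimum, in electronic energy at B3LYP-D3(BJ)/def2-SVP in the gas phase. The second level has a reaction energy of -20.6 kcal/mol between the reactant and the product, each at its lowest located minimum, in electronic energy at PBE0-D3(BJ)/def2-SVP//B3LYP-D3(BJ)/def2-SVP in the gas phase. The third level has a reaction energy of -21.4 kcal/mol between the reactant and the product, each at its lowest located minimum, in electronic energy at ωB97X-D/def2-SVP//B3LYP-D3(BJ)/def2-SVP in the gas phase.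

Back to the barrier, and to the question of size: how large is each difference, level by level? With B3LYP-D3(BJ)/def2-SVP as the reference, PBE0-D3(BJ)/def2-SVP//B3LYP-D3(BJ)/def2-SVP gives a barrier, counted from the reactant at its lowest located minimum, that is 1.9 kcal/mol lower, in electronic energy in the gas phase. The same question remains for the third level. With B3LYP-D3(BJ)/def2-SVP as the reference, ωB97X-D/def2-SVP//B3LYP-D3(BJ)/def2-SVP moves the barrier, counted from the reactant at its lowest located minimum, by no more than 0.2 kcal/mol, in electronic energy in the gas phase: the two values count as about the same.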